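Bonds to make in `O=[C:7]=[CH:6]F.FC(F)[CH:5]=[O:2]>>O=[C:7]1[C@H:6](F)[C@@H:5](C(F)F)[O:2]1`: C6-C5 forms, and C7-O2 forms. Nothing gets cut outright, which is worth writing down: C6-C7 drops to a single bond, and C5-O2 drops to a single bond. All four changes belong to the same step.

Now the reactants, atom by atom. `O=[C:7]=[CH:6]F` is fluoroketene. C7 is its central carbon, with two neighbours, the unlabelled oxygen and C6, and a double bond to each. C6 carries the fluorine and one hydrogen. `[O:2]=[CH:5]C(F)F` is difluoroacetaldehyde. C5 is the aldehyde carbon, carrying one hydrogen and the difluoromethyl group, and O2 is the carbonyl oxygen, with C5 as its one neighbour.

Now the product. `O=[C:7]1[O:2][C@H:5](C(F)F)[C@H:6]1F` is a beta-lactone with a four-membered ring. Walking round it as drawn: C7, C6, C5, O2, back to C7. Each of the four atoms picks up one neighbour: C7 takes O2, O2 takes C7, C6 takes C5, and C5 takes C6. The unlabelled oxygen stays on C7 as the carbonyl oxygen of the lactone, its double bond intact. O2 ends as the ring oxygen, between C5 and C7. The fluorine stays on C6 and the difluoromethyl group stays on C5, so these two groups end up on neighbouring ring carbons. No bond to either group changes. C6 and C5 are both stereocentres as drawn, and each bears one hydrogen.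

Each number in a solvent rests on single points at the gas-phase geometries, in electronic energy at B3LYP-D3(BJ)/def2-SVP, and is set against the gas phase; the barrier is counted from the complex of the two partners; up to 0.5 kcal/mol counts as about the same.

The calculation gives this step a barrier of 11.2 kcal/mol in the gas phase.

The conductor-like model raises the barrier by 0.9 kcal/mol in acetonitrile and raises it by 0.5 kcal/mol in toluene: the second counts as about the same as in the gas phase.

SMD raises the barrier by 0.8 kcal/mol in acetonitrile and raises it by 0.4 kcal/mol in toluene: the second counts as about the same as in the gas phase.

The conductor-like model and SMD lie within 0.5 kcal/mol of each other in the barrier, for each solvent.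

The charges are IAO charges.

The labelled atoms are C7, the central ketene carbon, C6, the ketene carbon bearing fluorine, C5, the aldehyde carbon, and O2, the aldehyde oxygen: C6-C5 and C7-O2 form between them, C6-C7 drops to a single bond, and C5-O2 drops to a single bond.

At the transition state the labelled atoms bear about as much charge, signs aside, as at the reactant end of the path.

Of every 100 steps computed alike whose labelled atoms bear about as much charge, signs aside, at the transition state, acetonitrile in the conductor-like model lowers the barrier in 48, leaves it about the same in 35 and raises it in 17: this step is one of the 17 with the higher barrier; in SMD acetonitrile raises this step's barrier.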